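`C[C:5]([CH:3]=[CH2:6])=[CH2:2].CN(C)C(=O)C[CH:9]=[O:4]`

Two substituents can be read off the drawn structures: the side chain ending in a dimethylamide group, on the aldehyde carbon C9 of `CN(C)C(=O)CC=O`, and the group on C5 of the diene, methyl in `C=CC(=C)C` and bromo in `C=CC(=C)Br`. For the methyl member the reaction is drawn as `C[C:5]([CH:3]=[CH2:6])=[CH2:2].CN(C)C(=O)C[CH:9]=[O:4]>>CN(C)C(=O)C[C@H:9]1[CH2:6][CH:3]=[C:5](C)[CH2:2][O:4]1`. Two bonds form, C6-C9 and C2-O4, and a ring of six atoms closes. C9-O4, C2-C5 and C3-C6 drop to single bonds, and C3-C5 rises to a double bond. No new bond forms at C5 itself. It is an inner carbon of the diene, bonded directly to C2: the one change between the members sits next to an atom that gains a bond.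

From these structures the forecaster reasoned that the barrier would depend mainly on how readily the diene could pass electron density into the carbonyl. It expected methyl to help that donation and to support any positive character in the C2-C5-C3 fragment. It reasoned that bromine would pull electron density away and would leave that positive character less well supported. The forecaster concluded that the methyl member would have the lower barrier and put a definite figure on the gap.

Here the level is ωB97M-V/def2-TZVP//B3LYP-D3(BJ)/def2-SVP in the gas phase, energies are told in electronic energy and a barrier is measured from the separated molecules, save where something else is named. The blind forecast that the methyl member would have the lower barrier does not hold: the barrier in electronic energy above the separated molecules at ωB97M-V/def2-TZVP//B3LYP-D3(BJ)/def2-SVP in the gas phase for the bromo member, 25.3 kcal/mol, is lower than that for the methyl member, 26.5 kcal/mol. On the size of the gap, the blind forecast of 2.5 kcal/mol for the gap by which the methyl member would lie below the other, both barriers taken in electronic energy above the separated molecules at ωB97M-V/def2-TZVP//B3LYP-D3(BJ)/def2-SVP in the gas phase, came out 3.7 kcal/mol too large. In the calculation, stated from one member to the other, the barrier in electronic energy above the separated molecules at ωB97M-V/def2-TZVP//B3LYP-D3(BJ)/def2-SVP in the gas phase of the bromo member lies 1.2 kcal/mol below that of the methyl member.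

The transition states of the two members come next. In each, the reacting atoms form a ring of six atoms, and the shape is endo. Bond orders are Wiberg bond orders in the IAO basis, at B3LYP-D3(BJ)/def2-SVP. C2-O4 is the forming bond at the carbon next to C5, and C6-C9 is the forming bond at the other end of the diene. How far has each of them come in the methyl member and in the bromo member? The two members are about the same in the mean share of their change in bond order that the two forming bonds have made, the share of its change in bond order that C6-C9 has made and the share of its change in bond order that C2-O4 has made, all at the transition state. As for the place of the saddle point on the path, the transition state is central in both members. The evenness with which the two forming bonds change is a separate question. Here the synchronicity at the transition state of the bromo member, 0.90, is larger than that at the transition state of the methyl member, 0.84.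

The step ends in `C[C:5]1=[CH:3][CH2:6][C@H:9](CC(=O)N(C)C)[O:4][CH2:2]1` and `CN(C)C(=O)C[C@H:9]1[CH2:6][CH:3]=[C:5](Br)[CH2:2][O:4]1`. Each product keeps its group on C5, now a ring carbon joined to C3 by the double bond. For the two sides of the step, the reaction energy in electronic energy between the separate, relaxed molecules of the two sides at ωB97M-V/def2-TZVP//B3LYP-D3(BJ)/def2-SVP in the gas phase for the methyl member, -29.3 kcal/mol, and that for the bromo member, -29.5 kcal/mol, are about the same. Back at the barriers, the barrier in electronic energy above the separated molecules at B3LYP-D3(BJ)/def2-SVP in the gas phase for the methyl member, 20.4 kcal/mol, and that for the bromo member, 19.7 kcal/mol, are about the same.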